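`O=[C:8]=[CH:5]F.C[CH:7]=[O:2]>>C[C@H:7]1[C@@H:5](F)[C:8](=O)[O:2]1`

`O=[C:8]=[CH:5]F.FC(F)(F)[CH:7]=[O:2]>>O=[C:8]1[C@@H:5](F)[C@@H:7](C(F)(F)F)[O:2]1`

Taken from left to right as drawn, the one reaction is a [2+2] cycloaddition of a ketene with a carbonyl compound to a beta-lactone and so is the other.

The ketene on the left-hand side is the same in the methyl member and in the trifluoromethyl member: C8 bears the ketene oxygen and is doubly bonded to C5, and C5 bears one fluorine and one hydrogen. In each reaction this ketene stands beside a separate carbonyl compound, whose C7 bears one hydrogen and is doubly bonded to O2. The right-hand side of each reaction is one molecule, a beta-lactone with a four-membered ring. C5, C8, O2 and C7 make up that ring. Two bonds are present on the right-hand side that the left-hand side lacks: C5-C7 forms and C8-O2 forms, and each links the two partners. C5-C8 drops to a single bond, C7-O2 drops to a single bond, and no link between two atoms is gone. The one group that is changed is the group on C7: a methyl group in the methyl member, a trifluoromethyl group in the trifluoromethyl member. On both sides it sits directly on C7, an atom whose bonds change, and on the right-hand side C7 is a ring atom. The group's own carbon has none of the changing bonds.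

The reaction energies compared are electronic ones, from the single level B3LYP-D3(BJ)/def2-SVP; both reaction energies are defined alike: the difference between the separate, relaxed molecules of the two sides, with the left-hand side subtracted; two reaction energies within 1.0 kcal/mol of each other are too close to call; otherwise the more negative one is named as the lower; structures are not part of the comparison: reactants and products are the gas-phase ones in both media.

The methyl member has a reaction energy of -44.8 kcal/mol in the gas phase, the trifluoromethyl member one of -48.4 kcal/mol: a difference of 3.6 kcal/mol, and the trifluoromethyl member lies lower.

For the reaction energy in a conductor-like polarizable continuum model of acetonitrile the calculation returns -45.0 kcal/mol for the methyl member and -49.4 kcal/mol for the trifluoromethyl member; the trifluoromethyl member's reaction energy is the lower of the two, by 4.4 kcal/mol.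

The difference, the trifluoromethyl member's reaction energy less the methyl member's, is what a formal exchange would cost or give: the trifluoromethyl member's reaction forwards together with the methyl member's backwards.

The methyl member's reaction energy shifts by -0.2 kcal/mol between the gas phase and the conductor-like model of acetonitrile; the trifluoromethyl member's shifts by -1.0 kcal/mol; with its sign, the difference is -3.6 kcal/mol before and -4.4 kcal/mol after the change, 0.8 kcal/mol apart.

In this class, where 461 pairs of 357 reactions are counted, a pair's difference changes by a median of 0.3 kcal/mol, against 0.5 kcal/mol for a reaction energy alone, both as sizes; in eight pairs out of ten the change is 0.8 kcal/mol or less; of 393 pairs with a lower member in the gas phase, that member is still the lower in the conductor-like model of acetonitrile in 383, the other one in none, and the call is too close in 10; this pair was itself counted.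

In the case of one more pair from this class, take the difference as it stands in the gas phase and use that value in the conductor-like model of acetonitrile: eight pairs out of ten stay within 0.8 kcal/mol; of the 393 ranked pairs the ranking survives in 383; one reaction energy alone shifts by 0.5 kcal/mol in the median, more than the 0.3 kcal/mol of a difference but short of double; whether the continuum model is right in itself, these counts do not say.

In this pair the difference changes by 0.8 kcal/mol, within the rule's 0.8 kcal/mol; the trifluoromethyl member stays the lower member, in the gas phase and in the conductor-like model of acetonitrile.

How often such an estimate holds was counted on some computed cases of the class; for further cases it may hold less often.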